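`O=[S@:7]1[CH2:2][CH:3]=[CH:9][C@@H:1](c2ccc(Br)cc2)[O:5]1`

The ring of the reactant has six atoms, S7, C2, C3, C9, C1 and O5 in that order, and O5 is joined back to S7. S7 carries a second oxygen outside the ring and is joined to C2, a methylene carbon. C1 carries a para-bromophenyl group and one hydrogen, and it is joined to O5 on one side and to C9 on the other. C3 and C9 sit between C2 and C1, and a double bond joins them. The step as drawn is `O=[S@:7]1[CH2:2][CH:3]=[CH:9][C@@H:1](c2ccc(Br)cc2)[O:5]1>>O=[S:7]=[O:5].Brc1ccc(/[CH:1]=[CH:9]\[CH:3]=[CH2:2])cc1`.

The step drawn here, read from left to right, is a retro-hetero-Diels-Alder loss of sulfur dioxide from a sultine to a diene.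

Right of the arrow, S7 holds two oxygens, the one it already carried and O5, and it has no bond to carbon. The four carbons C2, C3, C9 and C1 form an open chain, with the para-bromophenyl group still on C1. Reading the two sides against each other, two bonds must break: C2-S7 and C1-O5. C2-C3 rises to a double bond, C9-C1 rises to a double bond, and O5-S7 rises to a double bond. C3-C9 drops to a single bond.

Two conventions come in here. What follows is electronic energy at B3LYP-D3(BJ)/def2-SVP in the gas phase wherever nothing else is named, with each barrier counted from the minimum at the reactant end of the path. The bond orders are of Wiberg's kind, in the IAO basis and the charges are IAO charges. Along the path the bonds change in one stage.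

Where does the transition state lie? The transition state lies at 40% of the stretch of the path in which the bonds change. Judged by how far the bond changes have come, the transition state is central. The reacting atoms there form a ring of six atoms, and the shape is exo.

How high does the transition state stand? The calculation gives a barrier in electronic energy above the minimum at the reactant end of the path at B3LYP-D3(BJ)/def2-SVP in the gas phase that comes to 17.8 kcal/mol. Beside it stands a barrier in electronic energy above the minimum at the reactant end of the path at ωB97M-V/def2-TZVP//B3LYP-D3(BJ)/def2-SVP in the gas phase that comes to 24.1 kcal/mol.

How long are C2-S7 and C1-O5 at the top of the climb, and what bond orders do they keep? 40% into the stretch of the path in which the bonds change, the electronic energy at B3LYP-D3(BJ)/def2-SVP in the gas phase stands at 17.8 kcal/mol above the minimum at the reactant end of the path; C2-S7 is 2.26 Å long (bond order 0.44), C1-O5 is 1.99 Å long (0.38).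

What do C2-S7 and C1-O5 show further along the stretch in which the bonds change? 96% into that stretch the energy stands at 8.5 kcal/mol; C2-S7 is 2.73 Å long (bond order 0.11), C1-O5 is 2.58 Å long (0.05).

At 96% of that stretch the path is not yet at its end: the energy there lies 2.9 kcal/mol above the minimum at the product end of the path. The step carries a 5.6 kcal/mol reaction energy in electronic energy between the minima at the two ends of the path at B3LYP-D3(BJ)/def2-SVP in the gas phase.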